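`C[C@@H:1]1[CH:8]=[C:7](c2ccoc2)[CH2:3][C:4](=O)[O:2]1`

Two bonds have to break, C3-C4 and C1-O2, and no bond forms between atoms that were unjoined in the starting material. In the same step C3-C7 rises to a double bond, C8-C1 rises to a double bond, O2-C4 rises to a double bond, and C7-C8 drops to a single bond. The whole change, with the reacting atoms labelled, is `C[C@@H:1]1[CH:8]=[C:7](c2ccoc2)[CH2:3][C:4](=O)[O:2]1>>C/[CH:1]=[CH:8]/[C:7](c1ccoc1)=[CH2:3].O=[C:4]=[O:2]`.

The starting material is `C[C@@H]1C=C(c2ccoc2)CC(=O)O1`, which reads `C[C@@H:1]1[CH:8]=[C:7](c2ccoc2)[CH2:3][C:4](=O)[O:2]1` with its labels. It is a cyclic ester with a six-membered ring of five carbons and one oxygen. Going round the ring from the oxygen O2, the atoms run C1, C8, C7, C3, C4 and back to O2. C1 is a stereogenic carbon that carries a methyl group and one hydrogen. C8 carries one hydrogen and is joined to C7 by the ring's double bond. C7 carries a furan ring, attached through a furan carbon beta to the furan oxygen. C3 is a methylene group that stands between C7 and the carbonyl carbon C4. Besides its ring bonds, C4 carries the carbonyl oxygen.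

The ring comes apart into two molecules: the diene `[CH2:3]=[C:7](/[CH:8]=[CH:1]/C)c1ccoc1` and carbon dioxide, `O=[C:4]=[O:2]`. Carbon dioxide takes C4, O2 and the carbonyl oxygen. The diene keeps the chain of C1, C8, C7 and C3. Its methyl group stays on C1, which is now one end of the diene and is drawn trans across the new double bond to C7. The furan ring stays on C7, an inner carbon of the diene, and C3 is now the methylene end beside it.

This reaction's class has a card, which rests on 53 reactions of our own computing; each is, as drawn, a retro-hetero-Diels-Alder loss of carbon dioxide from a 3,6-dihydro-2-pyranone to a diene, and has a path that joins its two ends; all of them are computed here along the path that forms the new stereogenic double bond in the (E) form, and start from a 3,6-dihydro-2-pyranone with groups at position 6 and on the double bond. At ωB97M-V/def2-TZVP//B3LYP-D3(BJ)/def2-SVP in the gas phase, all energies are electronic; a barrier counts from the minimum at the reactant end of the path. The card's median barrier is 40.6 kcal/mol, and eight of ten of its barriers lie between 36.3 kcal/mol and 50.2 kcal/mol. With each member left out in turn, the median of the others misses its barrier by 4.9 kcal/mol on the mean and comes within two kcal/mol for 21% of them. For this reaction the estimate, the median of the other members, is 40.7 kcal/mol. Calculated, the barrier is 38.1 kcal/mol. That lies inside the span of the card's middle eight tenths. The estimate missed by 2.6 kcal/mol, too high; that is smaller than the card's mean error of 4.9 kcal/mol. At the saddle point, for C3-C4 the card's middle eight tenths run from 1.69 Å to 1.81 Å, the card's estimate is 1.74 Å, the calculated length 1.69 Å; for C1-O2 the card's middle eight tenths run from 2.20 Å to 2.26 Å, the card's estimate is 2.23 Å, the calculated length 2.27 Å. By how far its bonds have changed, this is a central transition state.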